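`CC(C)(N[C:9](C)([OH:5])[CH3:1])[CH:2]=[O:7]`

A hydroxyl group and two methyl groups sit on C9, and C2 further along the chain is an aldehyde carbon with its oxygen O7, in the single molecule of this step: `CC(C)(N[C:9](C)([OH:5])[CH3:1])[CH:2]=[O:7]>>CC(C)(N[C:9](C)=[O:5])[CH:2]([OH:7])[CH3:1]`. A carbon-carbon bond forms, a hydrogen-oxygen bond forms, a carbon-carbon bond breaks, a hydrogen-oxygen bond breaks, a carbon-oxygen single bond becomes a double bond and a carbon-oxygen double bond becomes a single bond: this step and the other members of its class, steps that start from one molecule, taken from two public data sets and computed anew, share this pattern of bonds. The sorting looks at the changing bonds and at which of them share an atom, at nothing beyond in the molecule; the members hold up to 10 non-hydrogen atoms. The reactant is a hemiaminal at one end and an aldehyde at the other. C9 bears the hydroxyl oxygen O5 with its hydrogen H5, two methyl groups, one of them C1, and the amine nitrogen. That nitrogen carries one hydrogen and links C9 to a quaternary carbon, which holds two further methyl groups and the aldehyde carbon C2. C2 bears one hydrogen and a double bond to O7. Between C9 and C2 stand that nitrogen and that quaternary carbon, a chain of three bonds. Two bonds break: C9-C1 breaks, which takes the methyl group C1 off C9, and O5-H5 breaks at the hydroxyl group. Two bonds form in the same step: C1-C2 forms at the aldehyde carbon, and O7-H5 forms at the aldehyde oxygen. C9-O5 rises to a double bond, and C2-O7 drops to a single bond. At the saddle point the reacting atoms form a ring of six atoms: C9, C1, C2, O7, H5 and O5. The product is an acetamide on the nitrogen with a secondary alcohol at C2, which now bears the methyl group C1. On geometries from B3LYP-D3(BJ)/def2-SVP throughout: electronic energies in the gas phase, with barriers from the minimum at the reactant end of the path. This step's barrier reads 53.3 kcal/mol at B3LYP-D3(BJ)/def2-SVP and 59.9 kcal/mol at ωB97M-V/def2-TZVP, a move by +6.6 kcal/mol. The class's own record, 178 steps computed alike: a median move of +4.3 kcal/mol, eight of ten from +1.9 kcal/mol to +7.0 kcal/mol: this step lies inside that span. For a next step of this class computed alike, add the class's median to its barrier at B3LYP-D3(BJ)/def2-SVP and allow 2.7 kcal/mol either way for the barrier at ωB97M-V/def2-TZVP: of the steps counted, eight of ten or more bear that out. Left as it stands, this step's 53.3 kcal/mol at B3LYP-D3(BJ)/def2-SVP lies 6.6 kcal/mol from its barrier at ωB97M-V/def2-TZVP; with the median added the sum reads 57.6 kcal/mol and misses by 2.3 kcal/mol: within the allowance. This step belongs to the 178 steps counted.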